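Start with what is drawn. The reactant `C[CH:8](C)[C:1](C)(N)[CH2:5][OH:6]` has a central carbon, C1, that carries an amino group, a methyl group, the isopropyl carbon C8 and the methylene carbon C5. C5 in turn bears the hydroxyl oxygen O6. In the product `C[CH:8](C)[CH2:5][C:1](C)(N)[OH:6]` the isopropyl group and the hydroxyl group have swapped seats across the link between C1 and C5, which itself stays in place. Four bonds are involved. C1-C8 breaks and C5-O6 breaks. C8-C5 forms and C1-O6 forms. The four reacting atoms C1, C8, C5 and O6 make up a ring of four atoms at the transition state. There is no catalyst, no formal charge and no separate leaving group anywhere in the drawing.

What would one make of this from the structures alone? The forecaster reasoned that cleaving two single bonds while making two new ones in a neutral molecule should cost a great deal. It thought that such a barrier would lie above those of ordinary pericyclic steps. The forecaster argued that C1 could carry a partial positive charge with the help of its amino and methyl groups once the isopropyl group loosens. The forecaster judged that the primary carbon C5 would have no such help, so that the isopropyl group should already be bonding to C5 as O6 departs. The carbon shift was therefore expected to come ahead of the arrival of oxygen at C1, and the path was expected to run in two stages through one saddle point. The forecaster assumed that reactant and product would be close in stability, so the transition state should sit in the middle of the path.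

Now to the computed path, walked from the reactant end. One convention for the energies: what follows is electronic energy at B3LYP-D3(BJ)/def2-SVP in the gas phase wherever nothing else is named, with each barrier counted from the minimum at the reactant end of the path. One for the bonds: bond orders are Wiberg bond orders in the IAO basis.

The thing to watch on the way up is how the two breaking bonds stand against the two contacts that are to become bonds. 27% into the stretch of the path in which the bonds change, the electronic energy at B3LYP-D3(BJ)/def2-SVP in the gas phase stands at 69.6 kcal/mol above the minimum at the reactant end of the path; C8-C5 is 2.38 Å long (bond order 0.10), C1-O6 is 2.42 Å long (0.03), C1-C8 is 2.22 Å long (0.55), C5-O6 is 1.70 Å long (0.75).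

Next comes the top of the path. The saddle point stands for a barrier in electronic energy above the minimum at the reactant end of the path at B3LYP-D3(BJ)/def2-SVP in the gas phase that comes to 90.6 kcal/mol. A single-point check on the same geometry yields a barrier in electronic energy above the minimum at the reactant end of the path at ωB97M-V/def2-TZVP//B3LYP-D3(BJ)/def2-SVP in the gas phase that comes to 93.3 kcal/mol. On the height, the blind forecast of 62.0 kcal/mol for the barrier in electronic energy above the minimum at the reactant end of the path at B3LYP-D3(BJ)/def2-SVP in the gas phase lies 28.6 kcal/mol under the calculated value.

Where on the path does that top lie? The transition state comes at 46% of the stretch of the path in which the bonds change. The blind forecast that the transition state would be central holds: judged by how far the bond changes have come, the transition state is central.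

Do the four bonds change as one set or in turn? For the oxygen atom, which has to let go of one carbon and take hold of the other, along the path C5-O6 changes before C1-O6. At C1, which trades its isopropyl partner for oxygen, along the path C1-O6 lags behind C1-C8. As for the two forming bonds, the blind forecast that C8-C5 would change before C1-O6 along the path has the numbers leaning in its favour: they put C8-C5 ahead, though not by enough on every measure for a firm call. Regarding the overall profile, the forecast that the path would run in two stages does not hold: the path has a single stage.

What remains is the far end of the path, where the place to look is the new link from oxygen to C1 beside the new carbon-carbon link. 99% into the stretch of the path in which the bonds change, the electronic energy at B3LYP-D3(BJ)/def2-SVP in the gas phase stands at 21.0 kcal/mol above the minimum at the reactant end of the path; C8-C5 is 1.53 Å long (bond order 0.98), C1-O6 is 1.76 Å long (0.74), C1-C8 is 2.55 Å long (0.00), C5-O6 is 2.36 Å long (0.02).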